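`C1CC1[N+:3](=[CH2:2])[O-:1].C[C:6]([N+](=O)[O-])=[CH2:5]`

Student: If a paper quotes one barrier for this cycloaddition, how far does that number depend on the level at which it was evaluated?

Tutor: Begin with the ring of atoms in which the bonds change: O1, N3, C2, C5 and C6, five atoms at an exo saddle point. Three of them come from `C1CC1[N+:3](=[CH2:2])[O-:1]`, where N3 carries the cyclopropyl group, a formal positive charge and a double bond to the methylene carbon C2, while O1 carries the negative charge. The other two come from `C[C:6]([N+](=O)[O-])=[CH2:5]`, where the methylene carbon C5 is doubly bonded to C6, the carbon that holds the methyl and the nitro group. Two bonds form: C2-C5 is a new bond between the two methylene ends, and O1-C6 closes at the substituted carbon. C2-N3 drops to a single bond, and C5-C6 drops to a single bond. The product is `C[C@@]1([N+](=O)[O-])CCN(C2CC2)O1`.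

The geometries were all found at B3LYP-D3(BJ)/def2-SVP; the remaining levels are single points on those structures. How high is the barrier at each of these levels? How does each shift stand against the geometry's own level? Before any number, the convention: energies are given in electronic energy at B3LYP-D3(BJ)/def2-SVP in the gas phase, unless something else is named, and a barrier is counted from the separated molecules.

As for the barriers, with the saddle point and the minima on both sides kept as optimised at B3LYP-D3(BJ)/def2-SVP, the barrier in electronic energy above the separated molecules in the gas phase comes to 1.3 kcal/mol at B3LYP-D3(BJ)/def2-SVP, 6.6 kcal/mol at B3LYP-D3(BJ)/def2-TZVP, 8.7 kcal/mol at M06-2X/def2-TZVP, 8.3 kcal/mol at ωB97M-V/def2-TZVP, 6.6 kcal/mol at ωB97X-D/6-311+G(d,p) and 8.9 kcal/mol at ωB97X-D/def2-TZVP.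

The reaction energies come next. The geometry's own level has a reaction energy of -35.1 kcal/mol in electronic energy between the separate, relaxed molecules of the two sides at B3LYP-D3(BJ)/def2-SVP in the gas phase. With the other basis set the calculation finds a reaction energy of -28.2 kcal/mol in electronic energy between the separate, relaxed molecules of the two sides at B3LYP-D3(BJ)/def2-TZVP//B3LYP-D3(BJ)/def2-SVP in the gas phase. Then there is a reaction energy of -37.5 kcal/mol in electronic energy between the separate, relaxed molecules of the two sides at M06-2X/def2-TZVP//B3LYP-D3(BJ)/def2-SVP in the gas phase. After that stands a reaction energy of -39.6 kcal/mol in electronic energy between the separate, relaxed molecules of the two sides at ωB97M-V/def2-TZVP//B3LYP-D3(BJ)/def2-SVP in the gas phase.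

Now the shifts of the barrier, in the same order of levels. Going from B3LYP-D3(BJ)/def2-SVP to B3LYP-D3(BJ)/def2-TZVP//B3LYP-D3(BJ)/def2-SVP, in electronic energy in the gas phase, raises the barrier, counted from the separated molecules, by 5.3 kcal/mol. Going from B3LYP-D3(BJ)/def2-SVP to M06-2X/def2-TZVP//B3LYP-D3(BJ)/def2-SVP, in electronic energy in the gas phase, raises the barrier, counted from the separated molecules, by 7.4 kcal/mol. Going from B3LYP-D3(BJ)/def2-SVP to ωB97M-V/def2-TZVP//B3LYP-D3(BJ)/def2-SVP, in electronic energy in the gas phase, raises the barrier, counted from the separated molecules, by 7.0 kcal/mol. Going from B3LYP-D3(BJ)/def2-SVP to ωB97X-D/6-311+G(d,p)//B3LYP-D3(BJ)/def2-SVP, in electronic energy in the gas phase, raises the barrier, counted from the separated molecules, by 5.3 kcal/mol. Going from B3LYP-D3(BJ)/def2-SVP to ωB97X-D/def2-TZVP//B3LYP-D3(BJ)/def2-SVP, in electronic energy in the gas phase, raises the barrier, counted from the separated molecules, by 7.6 kcal/mol.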